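In `C/[N+:1]([CH2-:9])=[CH:7]/C.CC(=O)O[CH:6]=[CH2:5]>>CC(=O)O[C@H:6]1[CH2:9][N:1](C)[C@H:7](C)[CH2:5]1` the dipole `C/[N+:1]([CH2-:9])=[CH:7]/C` bears a methyl group on N1 and a methyl group on C7, while its other carbon end, C9, is a bare methylene. The alkene `CC(=O)O[CH:6]=[CH2:5]` carries an acetoxy group on C6 and has a bare methylene end at C5. Its counterpart in `C/[N+:1]([CH2-:9])=[CH:7]/C.CO[CH:6]=[CH2:5]>>CO[C@@H:6]1[CH2:9][N:1](C)[C@@H:7](C)[CH2:5]1` is `CO[CH:6]=[CH2:5]`, with a methoxy group on that same carbon, and the dipole stays as it was. Two bonds form in each reaction, C7-C5 and C9-C6, and a five-membered ring containing N1 closes. C7-N1 and C5-C6 each drop to a single bond. The one change sits directly on an atom that gains a bond: C6 bears an oxygen in both members, and that oxygen carries either a methyl group or an acetyl group.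

The forecaster reasoned that the dipole would be strongly electron-rich, with its occupied frontier orbital high. From the structures one would expect the encounter to hang on how low the empty frontier orbital of the alkene would lie. The forecaster argued that the methoxy oxygen would feed its free lone pair into the alkene. It reasoned that the acetoxy oxygen would share its lone pair with the adjacent carbonyl, and that much less donation would reach the alkene carbons. The forecaster concluded that the acetoxy member would have the lower barrier. It guessed a definite size for the gap, expected to arise mainly from the weaker donation of the ester oxygen.

Unless something else is named, barriers are counted from the separated molecules and given in electronic energy, in the gas phase, at ωB97M-V/def2-TZVP//B3LYP-D3(BJ)/def2-SVP. The blind forecast that the acetoxy member would have the lower barrier holds: the barrier in electronic energy above the separated molecules at ωB97M-V/def2-TZVP//B3LYP-D3(BJ)/def2-SVP in the gas phase for the acetoxy member, 0.8 kcal/mol, is lower than that for the methoxy member, 5.5 kcal/mol. In the calculation, the barrier in electronic energy above the separated molecules at ωB97M-V/def2-TZVP//B3LYP-D3(BJ)/def2-SVP in the gas phase of the acetoxy member lies 4.7 kcal/mol below that of the methoxy member. As for the size of that gap, the blind forecast of 2.5 kcal/mol for the gap by which the acetoxy member would lie below the other, both barriers taken in electronic energy above the separated molecules at ωB97M-V/def2-TZVP//B3LYP-D3(BJ)/def2-SVP in the gas phase, came out 2.2 kcal/mol too small.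

The transition states come next. The bond orders are of Wiberg's kind, in the IAO basis and the charges are IAO charges, at B3LYP-D3(BJ)/def2-SVP. The transition state is early in both members. The varied group stands on C6. The next bond to ask about is C9-C6. For this bond, C9-C6 at the transition state of the methoxy member, 2.50 Å, is longer than that bond at the transition state of the acetoxy member, 2.44 Å. The other new bond, C7-C5, forms at the unsubstituted alkene carbon. Here C7-C5 at the transition state of the acetoxy member, 2.46 Å, is longer than that bond at the transition state of the methoxy member, 2.36 Å. Within the methoxy member, C9-C6 at the transition state of the methoxy member, 2.50 Å, is longer than C7-C5, 2.36 Å, and at the transition state of the methoxy member, C7-C5 and C9-C6 are about equally far along. Within the acetoxy member, C7-C5 at the transition state of the acetoxy member, 2.46 Å, and C9-C6, 2.44 Å, are about the same, and C9-C6 and C7-C5 are about equally far along at the transition state of the acetoxy member.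

C7 and C9 are the carbon ends of the dipole. At these two atoms, the charge on C7 at the transition state of the methoxy member, -0.09 e, is more positive than that at the transition state of the acetoxy member, -0.12 e, and the charge on C9 at the transition state of the acetoxy member, -0.30 e, is more positive than that at the transition state of the methoxy member, -0.34 e. The alkene carbons complete the set: the two members are about the same in the charge on C5 and the charge on C6, all at the transition state.

The products are the rings `CC(=O)O[C@@H]1C[C@@H](C)N(C)C1` and `CO[C@H]1C[C@H](C)N(C)C1`, and the reaction energy in electronic energy between the separate, relaxed molecules of the two sides at ωB97M-V/def2-TZVP//B3LYP-D3(BJ)/def2-SVP in the gas phase for the acetoxy member, -73.6 kcal/mol, is lower than that for the methoxy member, -68.1 kcal/mol.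

Does the C7-C5 distance go along with the barrier here?

In this pair the lower barrier in electronic energy above the separated molecules at ωB97M-V/def2-TZVP//B3LYP-D3(BJ)/def2-SVP in the gas phase goes with the longer C7-C5 distance at the transition state.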